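Let us begin with what is on the board, `C[C:6]1(C)[CH:1]=[C:4](c2cc(F)cc(F)c2)[CH:7]=[CH:2][S:3]1`. We are looking at a six-membered ring with one sulfur atom in it. Two methyl groups sit on C6, the carbon bonded to S3, and a 3,5-difluorophenyl group sits on C4. Now we draw the other member, `CO[C:4]1=[CH:1][C:6](C)(C)[S:3][CH:2]=[CH:7]1`. The two methyl groups are still on C6, and C4 now carries a methoxy group. That one group is the whole change between the two molecules.

Next we write out the step as drawn for the first member: `C[C:6]1(C)[CH:1]=[C:4](c2cc(F)cc(F)c2)[CH:7]=[CH:2][S:3]1>>C[C:6](C)=[CH:1]/[C:4](c1cc(F)cc(F)c1)=[CH:7]\[CH:2]=[S:3]`. S3-C6 breaks and the ring opens to a chain. C1-C4 drops to a single bond and C7-C2 drops to a single bond, while S3-C2 rises to a double bond, C6-C1 rises to a double bond and C4-C7 rises to a double bond. The varied group stands on neither end of S3-C6. We find C4 across the ring from S3 and two bonds from C6, and both ring bonds at C4 change in the drawing.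

What would we guess from the structures alone? The forecaster reasoned that the transition state would shift electron density toward the sulfur end. The forecaster reasoned that the oxygen lone pair of the methoxy group would feed that shift through C4 and C7. The forecaster reasoned that the 3,5-difluorophenyl group would send no such density toward the forming carbon-sulfur double bond. The forecaster expected the methoxy member to have the lower barrier and expected a definite gap between the two.

The setting, unless another is named: electronic energy, ωB97M-V/def2-TZVP//B3LYP-D3(BJ)/def2-SVP, the gas phase; a barrier is measured from the reactant at its lowest located minimum. The blind forecast that the methoxy member would have the lower barrier holds: the barrier in electronic energy above the reactant at its lowest located minimum at ωB97M-V/def2-TZVP//B3LYP-D3(BJ)/def2-SVP in the gas phase for the 3,5-difluorophenyl member, 30.2 kcal/mol, is higher than that for the methoxy member, 27.2 kcal/mol. On the size of the gap, the blind forecast of 2.0 kcal/mol for the gap by which the methoxy member would lie below the other, both barriers taken in electronic energy above the reactant at its lowest located minimum at ωB97M-V/def2-TZVP//B3LYP-D3(BJ)/def2-SVP in the gas phase, came out 1.0 kcal/mol too small, which counts as a hit. Going from one member to the other, the barrier in electronic energy above the reactant at its lowest located minimum at ωB97M-V/def2-TZVP//B3LYP-D3(BJ)/def2-SVP in the gas phase of the methoxy member lies 3.0 kcal/mol below that of the 3,5-difluorophenyl member.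

Let us now look at each saddle point. The bond orders are of Wiberg's kind, in the IAO basis and the charges are IAO charges, at B3LYP-D3(BJ)/def2-SVP. We take the breaking bond S3-C6 and its carbon end. The two members are about the same in the S3-C6 distance and the charge on C6, all at the transition state. As for the place of the saddle point on the path, the transition state is late in both members. At the open chain that ends the step, the reaction energy in electronic energy between the reactant and the product, each at its lowest located minimum at ωB97M-V/def2-TZVP//B3LYP-D3(BJ)/def2-SVP in the gas phase for the 3,5-difluorophenyl member, 18.0 kcal/mol, is higher than that for the methoxy member, 14.3 kcal/mol. Back at the transition state, we look at the sulfur end of the breaking bond, where the charge on S3 at the transition state of the methoxy member, -0.11 e, is more negative than that at the transition state of the 3,5-difluorophenyl member, -0.06 e.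

Does the charge on S3 go along with the barrier here?

In this pair the lower barrier in electronic energy above the reactant at its lowest located minimum at ωB97M-V/def2-TZVP//B3LYP-D3(BJ)/def2-SVP in the gas phase goes with the more negative charge on S3 at the transition state.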